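`C[B:7](C)[CH2:4][C:6](C)=[O:2]>>C[B:7](C)[O:2][C:6](C)=[CH2:4]`

`COc1ccc([C:6](=[O:2])[CH2:4][B:7](C)C)cc1>>COc1ccc([C:6]([O:2][B:7](C)C)=[CH2:4])cc1`

The two reactions drawn here belong to one class: read from left to right, each is a 1,3-shift of boron from carbon to oxygen in an alpha-boryl ketone.

Same in the methyl member and the 4-methoxyphenyl member: a methylene carbon, C4, holds boron, B7, and is joined to the carbonyl carbon C6, whose oxygen is O2. B7 also carries two methyl groups, and they stay on it from start to finish. So each starting molecule is a ketone with a dimethylboryl group on the carbon next to the carbonyl. The change is also shared: B7-O2 forms and B7-C4 breaks, which moves boron from carbon to oxygen. As drawn, C4-C6 rises to a double bond and C6-O2 drops to a single bond.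

The one group that is changed sits on C6. In the methyl member that group is a methyl; in the 4-methoxyphenyl member C6 is bound to one carbon of a benzene ring, and the methoxy group stands on the ring carbon opposite. C6 is at neither end of the bond that forms or the bond that breaks, but it is directly next to both C4 and O2. Each product is a boron enol ether: C4 is now a terminal methylene double-bonded to C6, and C6 holds the changed group and O2, which links it to B7.

The numbers compared are electronic energies at B3LYP-D3(BJ)/def2-SVP; for either member a barrier is the height above the reactant at its lowest located minimum; gaps of 1.0 kcal/mol or less are left uncalled; both media use one set of geometries, optimised in the gas phase. In the gas phase the calculation gives 9.7 kcal/mol for the methyl member and 8.3 kcal/mol for the 4-methoxyphenyl member: the two lie 1.4 kcal/mol apart, and the 4-methoxyphenyl member has the lower barrier. The barriers in a conductor-like polarizable continuum model of toluene are 10.2 kcal/mol for the methyl member and 9.1 kcal/mol for the 4-methoxyphenyl member: the two lie 1.1 kcal/mol apart, and the 4-methoxyphenyl member has the lower barrier. Between the gas phase and the conductor-like model of toluene the two barriers move by +0.5 kcal/mol (the methyl member) and +0.8 kcal/mol (the 4-methoxyphenyl member); with its sign, as the 4-methoxyphenyl member's barrier less the methyl member's, the gap reads -1.4 kcal/mol and then -1.1 kcal/mol: a move of 0.3 kcal/mol. Taking the counted pairs of the class together, 30 pairs of 35 reactions, a gap moves by 0.3 kcal/mol in the median where a barrier moves by 0.5 kcal/mol (sizes alone), and by 0.8 kcal/mol or less in eight pairs of ten; of the 23 pairs with a called gap in the gas phase the order is the same in the conductor-like model of toluene for 22, the other way round for none and too close to call for 1; this pair is among those counted. As for a further pair of this class, what the gap is in the gas phase serves as the estimate in the conductor-like model of toluene, and eight of ten stay within 0.8 kcal/mol of that; a barrier by itself moves by 0.5 kcal/mol in the median, more than a gap (0.3 kcal/mol) but less than twice as far; these numbers leave aside how near the continuum model comes to the truth. With 0.3 kcal/mol, the move of this pair's gap lies within the allowance of 0.8 kcal/mol; the pair's order holds: the 4-methoxyphenyl member has the lower barrier in the gas phase and in the conductor-like model of toluene.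

How often such an estimate holds was counted on some computed cases of the class; for further cases it may hold less often.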